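`COc1ccc(/[CH:7]=[CH:2]/[O:6][CH2:4][C:1]#[CH:5])cc1>>COc1ccc([C@H:7]([CH:5]=[C:1]=[CH2:4])[CH:2]=[O:6])cc1`

`FC(F)(F)/[CH:7]=[CH:2]/[O:6][CH2:4][C:1]#[CH:5]>>FC(F)(F)[C@H:7]([CH:5]=[C:1]=[CH2:4])[CH:2]=[O:6]`

As drawn, from left to right, either reaction is a propargyl Claisen-type [3,3]-sigmatropic rearrangement to an allene.

Shared by both members, and worth fixing in my head: each molecule is a vinyl propargyl ether, and the reacting chain runs C7, C2, O6, C4, C1, C5. C7 and C2 share the carbon-carbon double bond, O6 links C2 to the methylene carbon C4, and C4 carries the alkyne C1 and C5, with a hydrogen on terminal C5. For both members the drawing says the same thing: C7-C5 forms and O6-C4 breaks. C2-O6 rises to a double bond, C7-C2 drops to a single bond, and C4-C1 rises to a double bond. C1-C5 is drawn triple in the reactant and double in the product. The one group that is changed sits on C7, an atom that gains a bond: the 4-methoxyphenyl member carries a 4-methoxyphenyl ring there, the trifluoromethyl member a trifluoromethyl group. Each product is an allene aldehyde. C7 ends up as a saturated carbon holding one hydrogen, the changed group, C2 and C5. C2 with O6 is the aldehyde, and C5, C1 and C4 make up the allene, with C4 as its methylene end.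

Both levels use one set of geometries, optimised at B3LYP-D3(BJ)/def2-SVP; either member's barrier starts from the reactant at its lowest located minimum; electronic energy and the gas phase apply to every barrier here; which barrier is the lower is said only for gaps over 1.0 kcal/mol.

At B3LYP-D3(BJ)/def2-SVP the calculation gives 26.2 kcal/mol for the 4-methoxyphenyl member and 28.1 kcal/mol for the trifluoromethyl member; between the two lies a gap of 1.9 kcal/mol, the 4-methoxyphenyl member being the lower.

At B3LYP-D3(BJ)/def2-TZVP the barrier is 24.6 kcal/mol for the 4-methoxyphenyl member and 27.8 kcal/mol for the trifluoromethyl member; between the two lies a gap of 3.2 kcal/mol, the 4-methoxyphenyl member being the lower.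

The barriers move by -1.6 kcal/mol for the 4-methoxyphenyl member and by -0.3 kcal/mol for the trifluoromethyl member between B3LYP-D3(BJ)/def2-SVP and B3LYP-D3(BJ)/def2-TZVP; taken as the trifluoromethyl member's barrier less the 4-methoxyphenyl member's, the gap is +1.9 kcal/mol at B3LYP-D3(BJ)/def2-SVP and +3.2 kcal/mol at B3LYP-D3(BJ)/def2-TZVP, a move of 1.3 kcal/mol.

Among 80 counted pairs that 55 reactions of the class form, the same change of level moves a barrier by 1.2 kcal/mol in the median and a pair's gap by 0.3 kcal/mol, sizes without sign; eight of ten gaps move by 0.4 kcal/mol or less; where the gap is called at B3LYP-D3(BJ)/def2-SVP, in 65 pairs, the order holds at B3LYP-D3(BJ)/def2-TZVP in 64, turns in none and is too close to call in 1; this pair is among those counted.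

Turning to a further pair of the class, take the gap at B3LYP-D3(BJ)/def2-SVP as the estimate of the gap at B3LYP-D3(BJ)/def2-TZVP, usually to within 0.4 kcal/mol; a barrier by itself moves by 1.2 kcal/mol in the median, at least twice as far as a gap (0.3 kcal/mol); how true either level is lies outside these numbers.

This pair's own move of the gap, 1.3 kcal/mol, lies beyond the 0.4 kcal/mol that covers eight cases of ten; and the order stands: the lower barrier is the 4-methoxyphenyl member's at B3LYP-D3(BJ)/def2-SVP and at B3LYP-D3(BJ)/def2-TZVP.

How often such an estimate holds was counted on some computed cases of the class; for further cases it may hold less often.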